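In `Fc1c(F)c(F)c(/[CH:7]=[CH:6]\[CH2:1][SiH3:9])c(F)c1F>>Fc1c(F)c(F)c([C@@H:7]([CH:6]=[CH2:1])[SiH3:9])c(F)c1F`, Si9-C7 has to form and Si9-C1 has to break. As drawn, from left to right, this step is a 1,3-silyl shift of an allylsilane.

Read the reactant from the ring outward. A benzene ring carries five fluorines and one side chain, a chain of three carbons. C7 is the chain carbon joined to the ring; it bears one hydrogen and a double bond to C6. C6 bears one hydrogen and a single bond to C1. C1 is a methylene carbon with two hydrogens, and it holds the silyl group through Si9. Si9 carries three hydrogens, and C1 is its one carbon neighbour. The double bond is drawn cis: the ring on C7 and the methylene carbon C1 stand on the same side of C6-C7. The reactant has no stereocentre.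

Si9 starts on one end of the three-carbon unit, at C1, and has to finish on the other end, at C7, with C6 in the middle. Si9-C1 breaks and Si9-C7 forms in the same step, while C6-C7 drops to a single bond and C1-C6 rises to a double bond. No hydrogen changes its carbon, and the ring stays on C7 with all five fluorines in place.

In the product C7 bears four different groups: hydrogen, the silyl group, the fluorinated ring and a vinyl group made of C6 and C1. C7 is therefore a stereocentre, drawn as one of its two mirror forms, and C1 is now a terminal methylene.

Both barriers are electronic energies in the gas phase, counted from the reactant at its lowest located minimum, on geometries from B3LYP-D3(BJ)/def2-SVP. This step's barrier is 46.1 kcal/mol at M06-2X/def2-TZVP and 47.9 kcal/mol at ωB97M-V/def2-TZVP: it moves by +1.8 kcal/mol. Of its class 138 steps are computed alike: for them that move has a median of +1.5 kcal/mol, and eight of ten lie between +1.1 kcal/mol and +2.0 kcal/mol: this step lies inside that span. For a next step of this class computed alike: add the class's median to the barrier at M06-2X/def2-TZVP and allow for 0.5 kcal/mol: in eight of ten or more of these steps the sum lay that near the barrier at ωB97M-V/def2-TZVP. On this step itself 46.1 kcal/mol with the median added gives 47.6 kcal/mol, 0.3 kcal/mol from the 47.9 kcal/mol at ωB97M-V/def2-TZVP: within that allowance; taken as it is, the barrier at M06-2X/def2-TZVP misses that at ωB97M-V/def2-TZVP by 1.8 kcal/mol; this step is one of the 138 steps counted.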